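Notes on this step, starting from what sits on the reacting atoms: `FC(F)(F)[C:8]#[N+:7][O-:4].C[C:5](C)=[N:6]C1CC1>>C[C:5]1(C)[O:4][N:7]=[C:8](C(F)(F)F)[N:6]1C1CC1`. As drawn, from left to right, this step is a 1,3-dipolar cycloaddition of a nitrile oxide to an imine.

In the nitrile oxide `[O-:4][N+:7]#[C:8]C(F)(F)F`, C8 carries a trifluoromethyl group and is triply bonded to N7. N7 has the formal plus charge, and the terminal oxygen O4 has the formal minus charge. In the imine `C[C:5](C)=[N:6]C1CC1`, C5 carries two methyl groups, with no hydrogen on that carbon, and N6 carries a cyclopropyl group, its three-membered ring attached directly to the nitrogen. C5 and N6 are joined by a double bond, and those are the two atoms that get attacked. Two bonds form: C8-N6 links the nitrile oxide carbon to the imine nitrogen, and O4-C5 links the oxygen to the imine carbon. C8-N7 drops to a double bond. N6-C5 drops to a single bond. The product `C[C:5]1(C)[O:4][N:7]=[C:8](C(F)(F)F)[N:6]1C1CC1` has a new five-membered ring, with the formal charges gone. N6 now bears three carbons, and C5 bears two methyl groups, O4 and N6.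

Geometries from B3LYP-D3(BJ)/def2-SVP; on them electronic energies in the gas phase, barriers from the separated molecules. From B3LYP-D3(BJ)/def2-SVP to ωB97M-V/def2-TZVP this step's barrier goes from 2.0 kcal/mol to 6.7 kcal/mol: by +4.7 kcal/mol. The class's own record, 76 steps computed alike: a median move of +4.3 kcal/mol, eight of ten from +3.4 kcal/mol to +5.4 kcal/mol: this step lies inside that span. For a next step of this class computed alike, add the class's median to its barrier at B3LYP-D3(BJ)/def2-SVP and allow 1.1 kcal/mol either way for the barrier at ωB97M-V/def2-TZVP: it held in eight of ten or more of these steps. Before anything is added, this step's two barriers stand 4.7 kcal/mol apart; counting the median in, the sum is 6.3 kcal/mol, the distance 0.4 kcal/mol: within the allowance. This step is not among the 76 steps counted.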